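`C[C:3](C)(C(=O)C(F)(F)F)[C:8](=O)[N:2]=[N+:4]=[N-:7]>>C[C:3](C)(C(=O)C(F)(F)F)[N:2]=[C:8]=O.[N:4]#[N:7]`

`C[C:3](C)(OC(F)(F)F)[C:8](=O)[N:2]=[N+:4]=[N-:7]>>C[C:3](C)(OC(F)(F)F)[N:2]=[C:8]=O.[N:4]#[N:7]`

Taken from left to right as drawn, the one reaction is a Curtius rearrangement and so is the other.

The single change between the two structures is the group on C3: a trifluoroacetyl group, bound through its carbonyl carbon, in the trifluoroacetyl member, and a trifluoromethoxy group, bound through its oxygen, in the trifluoromethoxy member. On the left-hand side of each reaction stands one molecule, an acyl azide: C3 carries two methyl groups, that group and the carbonyl carbon C8, which holds the azide chain N2, N4, N7. The right-hand side of each reaction has two molecules, an isocyanate and dinitrogen. In the isocyanate, C3 is bound to N2, and N2 to C8. Dinitrogen is the pair N4 and N7. The same bonds change in both members. C3-N2 is the one new bond. C3-C8 breaks. N2-N4 breaks. C8-N2, drawn single on the left-hand side, rises to a double bond. N4-N7, drawn double on the left-hand side, is triple on the right-hand side. The changed group sits directly on C3, an atom whose bonds change, on both sides: on the left-hand side it is next to the bond C3-C8, on the right-hand side next to C3-N2.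

The level B3LYP-D3(BJ)/def2-SVP and electronic energy are common to the four reaction energies; for both members the reaction energy is taken between the separate, relaxed molecules of the two sides, right-hand side less left-hand side; structures are not part of the comparison: reactants and products are the gas-phase ones in both media; a difference of 1.0 kcal/mol or less is too close to call; above that, the lower reaction energy is the more negative or less positive one. In the gas phase, -44.2 kcal/mol is computed as the reaction energy of the trifluoroacetyl member, -48.0 kcal/mol as that of the trifluoromethoxy member; the trifluoromethoxy member's reaction energy is the lower of the two, by 3.8 kcal/mol. In a conductor-like polarizable continuum model of toluene the trifluoroacetyl member shows a reaction energy of -44.2 kcal/mol, the trifluoromethoxy member one of -47.4 kcal/mol; the trifluoromethoxy member's reaction energy is the lower of the two, by 3.2 kcal/mol. On paper, the trifluoromethoxy member's reaction forwards and the trifluoroacetyl member's backwards add up to an exchange, whose energy is the trifluoromethoxy member's reaction energy less the trifluoroacetyl member's. The shifts from the gas phase to the conductor-like model of toluene are 0.0 kcal/mol (the trifluoroacetyl member) and +0.6 kcal/mol (the trifluoromethoxy member); with its sign, the difference is -3.8 kcal/mol before and -3.2 kcal/mol after the change, 0.6 kcal/mol apart. Within the class (297 counted pairs from 203 reactions), the median sizes are 0.3 kcal/mol for the shift of a reaction energy and 0.2 kcal/mol for the change of a difference; in eight pairs out of ten the change stays at 0.5 kcal/mol or less; a lower member is named in the gas phase in 148 pairs; in the conductor-like model of toluene that member stays lower in 139, gives way in none, and the call is too close in 9; that count includes this pair. Given a further pair from this class, the difference in the gas phase is kept as the estimate in the conductor-like model of toluene, with 0.5 kcal/mol either way covering eight cases out of ten; the lower member stays the lower in 139 of 148 pairs that can be ranked; for a single reaction energy the median shift is 0.3 kcal/mol, above the difference's 0.2 kcal/mol yet under two times that; the 0.5 kcal/mol reflects how the differences scatter, not how accurate the continuum model is. The rule, applied to this pair, misses by 0.6 kcal/mol, outside the 0.5 kcal/mol allowed; and the trifluoromethoxy member keeps the lower reaction energy from the gas phase to the conductor-like model of toluene.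

How often such an estimate holds was counted on some computed cases of the class; for further cases it may hold less often.

For steps of this kind the more reliable ωB97M-V/def2-TZVP puts the gas-phase reaction energy about 9 kcal/mol lower than B3LYP-D3(BJ)/def2-SVP does.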